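The question is which bonds change in the step `O=[N+]([O-])c1ccc([C:3]([O:5][CH2:2][CH:1]=[CH2:9])=[S:6])cc1>>O=[N+]([O-])c1ccc([C:3](=[O:5])[S:6][CH2:9][CH:1]=[CH2:2])cc1`, and what correction and what margin belong to its barrier. Six atoms make up the ring in which the bonds change at the saddle point, a chair: S6, C3, O5, C2, C1 and C9, taken round the ring. As drawn, from left to right, this step is a concerted [3,3] rearrangement of an O-allylic thiono compound to the S-allylic thiolo compound. The reactant `[CH2:9]=[CH:1][CH2:2][O:5][C:3](=[S:6])c1ccc([N+](=O)[O-])cc1` is built on a benzene ring that bears a nitro group and, para to it, C3. C3 bears S6 by a double bond and O5 by a single bond. O5 bears the allyl chain: C2 is its methylene carbon with two hydrogens, C1 its methine carbon with one hydrogen, and C9 its terminal methylene carbon with two hydrogens, doubly bonded to C1. No substituent beyond these hydrogens sits on the chain. S6-C9 forms and O5-C2 breaks. C3-O5 rises to a double bond and S6-C3 drops to a single bond. C2-C1 rises to a double bond and C1-C9 drops to a single bond. In the product `[CH2:2]=[CH:1][CH2:9][S:6][C:3](=[O:5])c1ccc([N+](=O)[O-])cc1`, C3 bears O5 as a carbonyl oxygen, S6 links C3 to C9, and C2 stands as the terminal methylene carbon with C1 as its doubly bonded neighbour. The two barriers told here count from the reactant at its lowest located minimum; in this class one molecule passes through the saddle point; all at B3LYP-D3(BJ)/def2-SVP, geometries and harmonic frequencies too, as an ideal gas at 298.15 K and 1 atm. Three terms lead from the electronic barrier to the free energy of activation: zero-point energy, thermal enthalpy, and minus the temperature times the entropy, each as a change. This step's barrier goes from 27.6 kcal/mol in electronic energy to 27.2 kcal/mol in free energy: by -0.4 kcal/mol. The class is counted over 236 steps: their median correction is -0.9 kcal/mol, and four in five of them fall between -1.6 kcal/mol and -0.1 kcal/mol; the step told here lies inside that range. With 0.9 kcal/mol taken off, the electronic barrier met the barrier in free energy within 0.8 kcal/mol in at least four of five counted steps; the same serves for a further step of the class. Here: 27.6 kcal/mol less 0.9 kcal/mol leaves 26.7 kcal/mol, against 27.2 kcal/mol computed: 0.5 kcal/mol apart, inside the margin.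

How often such an estimate holds was counted on some computed cases of the class; for further cases it may hold less often.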